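The bonds to make and break are all in this drawing: `COc1ccc([C:8]2=[CH:4][CH2:1][S:9](=O)(=O)[C@H:3]2C)cc1>>COc1ccc(/[C:8]([CH:4]=[CH2:1])=[CH:3]/C)cc1.O=[S:9]=O`. Two bonds have to break, C1-S9 and C3-S9, and S9 leaves with its two oxygens as `O=S=O`. No new sigma bond has to be made between separate atoms. The carbon skeleton stays connected and reorganises its bonding. C1-C4 rises to a double bond, C8-C3 rises to a double bond, and C4-C8 drops to a single bond. The methoxyphenyl group stays on C8 and the methyl group stays on C3.

The step drawn here, read from left to right, is a cheletropic loss of sulfur dioxide from a 3-sulfolene to a diene.

A practical person now has three questions. How high is the saddle point between these two ends? Does that height stay one number when the kind of energy changes, and when the method changes on the very same geometries? And where does the step end, relative to where it began?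

For the height, a convention is needed: barriers are counted from the minimum at the reactant end of the path; unless something else is named they are given in electronic energy, in the gas phase, at ωB97M-V/def2-TZVP//B3LYP-D3(BJ)/def2-SVP. On that footing the calculation arrives at a barrier of 37.6 kcal/mol in electronic energy above the minimum at the reactant end of the path at ωB97M-V/def2-TZVP//B3LYP-D3(BJ)/def2-SVP in the gas phase.

Bare electronic energy is where the walk through the kinds of energy starts. The next stop is a barrier of 35.5 kcal/mol in electronic energy with zero-point energy above the minimum at the reactant end of the path at ωB97M-V/def2-TZVP//B3LYP-D3(BJ)/def2-SVP in the gas phase. After that stands a barrier of 35.9 kcal/mol in enthalpy above the minimum at the reactant end of the path at ωB97M-V/def2-TZVP//B3LYP-D3(BJ)/def2-SVP in the gas phase. The plain free-energy treatment gives a barrier of 35.0 kcal/mol in free energy (harmonic, 1 atm) above the minimum at the reactant end of the path at ωB97M-V/def2-TZVP//B3LYP-D3(BJ)/def2-SVP in the gas phase.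

The treatment of low modes after Grimme places each vibration's entropy between that of a harmonic oscillator and that of a free rotor, nearer the rotor the softer the vibration, and it leaves zero-point energy and enthalpy harmonic. Applied to this saddle point, it gives a barrier of 35.0 kcal/mol in free energy (low modes after Grimme, 1 atm) above the minimum at the reactant end of the path at ωB97M-V/def2-TZVP//B3LYP-D3(BJ)/def2-SVP in the gas phase.

The standard state is the remaining choice on the list. The harmonic treatment then comes to a barrier of 35.0 kcal/mol in free energy (harmonic, 1 M) above the minimum at the reactant end of the path at ωB97M-V/def2-TZVP//B3LYP-D3(BJ)/def2-SVP in the gas phase. With the softer vibrations handled as just described, the calculation reaches a barrier of 35.0 kcal/mol in free energy (low modes after Grimme, 1 M) above the minimum at the reactant end of the path at ωB97M-V/def2-TZVP//B3LYP-D3(BJ)/def2-SVP in the gas phase.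

Now keep the structures and swap the method. On the geometries optimised at B3LYP-D3(BJ)/def2-SVP, the saddle point's and those of the minima on both sides, the barrier in electronic energy above the minimum at the reactant end of the path in the gas phase comes to 23.1 kcal/mol at B3LYP-D3(BJ)/def2-SVP, 25.4 kcal/mol at B3LYP-D3(BJ)/6-31G(d), 35.6 kcal/mol at PBE0-D3(BJ)/def2-TZVP, 32.8 kcal/mol at ωB97X-D/6-311+G(d,p) and 37.6 kcal/mol at ωB97M-V/def2-TZVP. Taken one by one, set against B3LYP-D3(BJ)/def2-SVP, B3LYP-D3(BJ)/6-31G(d)//B3LYP-D3(BJ)/def2-SVP raises the barrier, counted from the minimum at the reactant end of the path, by 2.3 kcal/mol, both in electronic energy in the gas phase. Next, set against B3LYP-D3(BJ)/def2-SVP, PBE0-D3(BJ)/def2-TZVP//B3LYP-D3(BJ)/def2-SVP raises the barrier, counted from the minimum at the reactant end of the path, by 12.4 kcal/mol, both in electronic energy in the gas phase. The remaining comparison is that set against B3LYP-D3(BJ)/def2-SVP, ωB97X-D/6-311+G(d,p)//B3LYP-D3(BJ)/def2-SVP raises the barrier, counted from the minimum at the reactant end of the path, by 9.7 kcal/mol, both in electronic energy in the gas phase.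

Where does the step lead? The path closes with a reaction energy of 3.5 kcal/mol in electronic energy between the minima at the two ends of the path at B3LYP-D3(BJ)/def2-SVP in the gas phase. The step carries a reaction energy of 15.8 kcal/mol in electronic energy between the minima at the two ends of the path at ωB97M-V/def2-TZVP//B3LYP-D3(BJ)/def2-SVP in the gas phase.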